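`[H]/N=[C:6](\C)[N+:5](=[CH2:1])[CH2-:2]`

Two bonds carry this step: C2-C6 forms and C6-N5 breaks. In the starting material `[H]/N=[C:6](\C)[N+:5](=[CH2:1])[CH2-:2]` the nitrogen N5 bears a formal positive charge and holds three carbon neighbours: the methylene C1 through a double bond, the methylene C2 with its formal negative charge, and the imine carbon C6, which also carries a methyl group. In the product `[H]/N=[C:6](\C)[CH2:2][N:5]=[CH2:1]` the carbon C6 has left N5 and sits on C2, the formal charges are gone, and N5 keeps only C2 and C1. So the whole imine fragment shifts from nitrogen to the neighbouring carbon. At the saddle point C2, N5 and C6 make up a three-membered ring of reacting atoms, while C1 stays outside that ring.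

The saddle point and the minima on both sides of it were optimised at B3LYP-D3(BJ)/def2-SVP; every other level is a single point on those structures. What does a chemist who reads a barrier for this shift need to ask? How far does the number depend on the level that stands behind it? What does the dispersion term do to it?

A word on bookkeeping comes before any energy: barriers are counted from the minimum at the reactant end of the path; unless something else is named they are given in electronic energy, in the gas phase, at B3LYP-D3(BJ)/def2-SVP.

The dispersion term is taken by itself: at B3LYP-D3(BJ)/def2-SVP, in electronic energy, the D3(BJ) dispersion term moves the barrier, counted from the minimum at the reactant end of the path, by 0.7 kcal/mol, which counts as about the same. Then the change of level, in turn. Set against B3LYP-D3(BJ)/def2-SVP, M06-2X/def2-TZVP//B3LYP-D3(BJ)/def2-SVP lowers the barrier, counted from the minimum at the reactant end of the path, by 1.6 kcal/mol, both in electronic energy in the gas phase. Set against B3LYP-D3(BJ)/def2-SVP, ωB97M-V/def2-TZVP//B3LYP-D3(BJ)/def2-SVP lowers the barrier, counted from the minimum at the reactant end of the path, by 1.2 kcal/mol, both in electronic energy in the gas phase.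

Now the barriers themselves for the migration of the imine carbon: keeping the structures of the saddle point and of the minima on both sides as B3LYP-D3(BJ)/def2-SVP gave them, the barrier in electronic energy above the minimum at the reactant end of the path in the gas phase is 30.6 kcal/mol at B3LYP-D3(BJ)/def2-SVP, 29.8 kcal/mol at B3LYP/def2-SVP, 28.9 kcal/mol at M06-2X/def2-TZVP and 29.4 kcal/mol at ωB97M-V/def2-TZVP.

How much energy is set free once the fragment has arrived on carbon? At the level of the geometries the calculation finds a reaction energy in electronic energy between the minima at the two ends of the path at B3LYP-D3(BJ)/def2-SVP in the gas phase that comes to -34.6 kcal/mol. With the dispersion term left out there is a reaction energy in electronic energy between the minima at the two ends of the path at B3LYP/def2-SVP//B3LYP-D3(BJ)/def2-SVP in the gas phase that comes to -35.4 kcal/mol. The next single point yields a reaction energy in electronic energy between the minima at the two ends of the path at M06-2X/def2-TZVP//B3LYP-D3(BJ)/def2-SVP in the gas phase that comes to -37.7 kcal/mol. The final single point has a reaction energy in electronic energy between the minima at the two ends of the path at ωB97M-V/def2-TZVP//B3LYP-D3(BJ)/def2-SVP in the gas phase that comes to -40.2 kcal/mol.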